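`O=[C:5]1[CH2:1][CH2:3][N:7]1c1c(F)c(F)c(F)c(F)c1F`

How does this lactam with a pentafluorophenyl group on its nitrogen come apart, and where on the way does the energy peak?

Start with what is drawn, reading the atoms one at a time. The nitrogen N7 carries the pentafluorophenyl ring, which has five fluorine atoms on its six carbons. N7 is also bonded to the carbonyl carbon C5 and to the methylene carbon C3. Next to C5 sits the second methylene carbon, C1, and C1 is bonded to C3. The carbonyl oxygen stands on C5. The lactam ring as drawn has four members.

Here is the step as a whole: `O=[C:5]1[CH2:1][CH2:3][N:7]1c1c(F)c(F)c(F)c(F)c1F>>O=[C:5]=[N:7]c1c(F)c(F)c(F)c(F)c1F.[CH2:1]=[CH2:3]`. On the left of the arrow stands one molecule, and on the right stand two, the isocyanate and ethylene. Reading the two sides against each other, two bonds must break, C1-C5 and C3-N7. C1-C3 rises to a double bond, and N7-C5 rises to a double bond. Those four bonds are the ones to keep in view.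

As drawn, from left to right, this step is a [2+2] cycloreversion of a beta-lactam to an alkene and an isocyanate.

Before any numbers, here is what a forecaster expected from the structures alone. The forecaster reasoned that C3-N7 would be the weaker of the two bonds to break. It argued that stretching C3-N7 would let the nitrogen lone pair flow toward C5 and start building the isocyanate unit. The forecaster thought the pentafluorophenyl group would pull electron density from nitrogen and weaken C3-N7 further. C3-N7 should then stretch first, and C1-C5 should follow in the same continuous motion. The forecaster pictured the top of the climb as reached only once the ring had already opened substantially, which would make the transition state late. It reasoned that breaking a carbon-carbon bond would stay costly and that the barrier would reflect this. A single transition state should separate the two ends, with one continuous stage from the ring to the two fragments.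

Now to the calculation, and to the path itself. Unless something else is named, an energy here is an electronic energy at B3LYP-D3(BJ)/def2-SVP in the gas phase, and a barrier is counted from the minimum at the reactant end of the path. By bond order is meant the Wiberg bond order in the IAO basis, by charge the IAO charge.

What is there to look at on the way up? Watch the lengths and bond orders of C1-C5 and C3-N7, the two bonds that must break. 48% into the stretch of the path in which the bonds change, the electronic energy at B3LYP-D3(BJ)/def2-SVP in the gas phase stands at 46.8 kcal/mol above the minimum at the reactant end of the path; C1-C5 is 1.66 Å long (bond order 0.77), C3-N7 is 2.17 Å long (0.49).

Where does the top of the climb lie? The transition state lies at 68% of the stretch of the path in which the bonds change. Compare the same two bonds at that point. 68% into the stretch of the path in which the bonds change, the electronic energy at B3LYP-D3(BJ)/def2-SVP in the gas phase stands at 53.7 kcal/mol above the minimum at the reactant end of the path; C1-C5 is 1.91 Å long (bond order 0.45), C3-N7 is 2.29 Å long (0.18).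

How high is that top, counted from the ring? The climb comes out as a barrier of 53.7 kcal/mol in electronic energy above the minimum at the reactant end of the path at B3LYP-D3(BJ)/def2-SVP in the gas phase. Beside it stands a barrier of 55.6 kcal/mol in electronic energy above the minimum at the reactant end of the path at ωB97M-V/def2-TZVP//B3LYP-D3(BJ)/def2-SVP in the gas phase. For the height, the blind forecast of 45.0 kcal/mol for the barrier in electronic energy above the minimum at the reactant end of the path at B3LYP-D3(BJ)/def2-SVP in the gas phase was 8.7 kcal/mol too low.

Now take the position of the top among the bond changes. The blind forecast that the transition state would be late holds: judged by how far the bond changes have come, the transition state is late. At the transition state, C1-C5 is less advanced than C3-N7.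

Do the two breaking bonds move together or one after the other? As to the sequence, the blind forecast that C3-N7 would change before C1-C5 along the path holds: along the path C3-N7 changes before C1-C5. C3-N7 reaches half of its change at 48% of the stretch of the path in which the bonds change, and C1-C5 reaches half of its change at 66% of that stretch.

How many stages does the path have? The blind forecast that the path would run in one stage holds: the path runs in one stage.

Beyond the saddle point, what is left of the two bonds? Look once more at C1-C5 and C3-N7 on the descent. 97% into the stretch of the path in which the bonds change, the electronic energy at B3LYP-D3(BJ)/def2-SVP in the gas phase stands at 42.2 kcal/mol above the minimum at the reactant end of the path; C1-C5 is 2.29 Å long (bond order 0.09), C3-N7 is 2.45 Å long (0.02). The point at 97% of that stretch is not the path's end: its energy stands 29.6 kcal/mol above the minimum at the product end of the path. The calculation gives a reaction energy in electronic energy between the minima at the two ends of the path at B3LYP-D3(BJ)/def2-SVP in the gas phase that comes to 12.6 kcal/mol.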